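A: What has to happen for the hydrogen to cross over in `FC(F)(F)[CH2:3][C:9][Cl:8]>>FC(F)(F)/[CH:3]=[CH:9]/[Cl:8]`?

B: Begin with the bonds. H3-C9 forms and H3-C3 breaks. The step drawn here, read from left to right, is a 1,2-shift of hydrogen in a singlet carbene. Now read the two ends of the drawing, atom by atom. The reactant, `FC(F)(F)[CH2:3][C:9][Cl:8]`, has C9 bonded to two atoms, C3 and Cl8, and C9 bears no hydrogen. C3 carries the trifluoromethyl group, H3 and one other hydrogen. In the product, `FC(F)(F)/[CH:3]=[CH:9]/[Cl:8]`, C9 holds the former H3 and Cl8, and C3 keeps the trifluoromethyl group and its other hydrogen. C3-C9 rises to a double bond. One molecule goes in and one comes out, with the same atoms, and the hydrogen moves between two carbons that are already bonded to each other. The chlorine atom stands on the carbon that receives H3, and the trifluoromethyl group stands on the carbon that gives it up.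

The drawing leaves several questions open. How long are the two bonds to H3 while it crosses? How far has each bond come at that point? Where does that point lie between reactant and product? What does it cost to get there, and where does the step end?

Take the distances. In the two end structures the calculation has an H3-C3 distance of 1.11 Å at the reactant end of the path and an H3-C9 distance of 1.09 Å at the product end of the path. H3-C9 at the transition state, 1.33 Å, and H3-C3, 1.31 Å, are about the same.

Now for how far each bond has come. Charges are IAO charges and bond orders are Wiberg bond orders in the IAO basis, at B3LYP-D3(BJ)/def2-SVP. The crossing hydrogen has a bond order of 0.45 for H3-C9 at the transition state and a bond order of 0.45 for H3-C3. H3-C9 has made 46% of its change in bond order, and H3-C3 has made 49% of its change in bond order. The step carries a synchronicity of 0.97 at the transition state. As for its place between the two ends, the transition state is central, and the path has a single stage. The motion of H3 across the saddle point comes with a single imaginary frequency of 1286i cm-1.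

What about the other bonds at C9? Cl8 stays on C9 in both drawings. The computed structure has a bond order of 1.48 for C3-C9 at the transition state and a bond order of 1.12 for C9-Cl8.

And how is charge spread over the three atoms involved as the hydrogen crosses? The carbon that takes up the hydrogen shows C9 with a charge of -0.13 e at the reactant end of the path and C9 with a charge of -0.24 e at the transition state. The carbon that gives it up shows C3 with a charge of -0.31 e at the reactant end of the path and C3 with a charge of -0.18 e at the transition state. The hydrogen itself shows H3 with a charge of 0.20 e at the reactant end of the path and H3 with a charge of 0.25 e at the transition state.

That leaves the energy. How high is the barrier, and where does the step end? What follows is electronic energy at ωB97M-V/def2-TZVP on geometries from B3LYP-D3(BJ)/def2-SVP in the gas phase wherever nothing else is named, with each barrier counted from the minimum at the reactant end of the path. The climb comes out as a barrier of 16.0 kcal/mol in electronic energy above the minimum at the reactant end of the path at ωB97M-V/def2-TZVP//B3LYP-D3(BJ)/def2-SVP in the gas phase. The step closes with a reaction energy of -57.5 kcal/mol in electronic energy between the minima at the two ends of the path at ωB97M-V/def2-TZVP//B3LYP-D3(BJ)/def2-SVP in the gas phase.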